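`CC1(C)N=C[O:4][CH2:9]1`

C9 is a ring methylene carbon: it carries H9a and H9b, and its other two neighbours are O4 and a ring carbon with two methyl groups on it, as drawn here: `CC1(C)N=C[O:4][CH2:9]1>>CC1(C)N=C[O+:4]=[C-:9]1.[H][H]`. In this step, as in every member of its class, a hydrogen-hydrogen bond forms, two carbon-hydrogen bonds break and a carbon-oxygen single bond becomes a double bond; the members are steps that start from one molecule, all from two public data sets and recomputed here. Of a structure only the changing bonds, and which of them have an atom in common, decide on membership; 8 non-hydrogen atoms is the largest member's size.

The reactant is one neutral molecule, a five-membered ring of three carbons, one nitrogen and one oxygen. Going round from C9, O4 comes next, then a ring carbon with one hydrogen, double-bonded to the ring nitrogen, and that nitrogen is attached to the carbon with the two methyl groups. Both reacting hydrogens sit on the one carbon, C9, and the neighbouring carbon on that side has no hydrogen of its own. C9-H9a breaks and C9-H9b breaks in the same step. H9a-H9b forms, and that new bond is the whole of the second product, a molecule of dihydrogen. C9-O4 rises to a double bond. In the ring product, C9 bears no hydrogen and a formal negative charge, and O4 bears a formal positive charge, with the new double bond joining the two charged atoms.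

In this class one molecule passes through the saddle point; its barriers here are measured from the minimum at the reactant end of the path, at B3LYP-D3(BJ)/def2-SVP, gas phase, on that level's own geometries and harmonic frequencies. The zero-point energy is the vibrational energy left at absolute zero; the saddle point's share less the starting point's is added to the electronic barrier. This step's barrier is 90.8 kcal/mol in electronic energy and 84.4 kcal/mol with zero-point energy: a correction of -6.4 kcal/mol. 64 steps counted for the class: a median correction of -6.6 kcal/mol, four in five between -7.0 kcal/mol and -6.3 kcal/mol; this step's correction lies inside that range. The rule to carry over: electronic barrier less 6.6 kcal/mol gives the barrier with zero-point energy, within 0.4 kcal/mol for at least four in five counted steps. 90.8 kcal/mol less 6.6 kcal/mol leaves 84.2 kcal/mol; computed: 84.4 kcal/mol; the gap, 0.2 kcal/mol, lies inside the margin.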